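Start with what you can read off the drawing: `COC(=O)[CH:4]=[N+:7]=[N-:9].C[C:3]#[C:2]C1OCCO1>>COC(=O)[C@H:4]1[N:7]=[N:9][C:3](C)=[C:2]1C1OCCO1`. What sits on the reacting atoms? On the left, C4 carries the ester group and one hydrogen, and it is bonded to N7, the middle nitrogen, with N9 at the end of the chain. On the alkyne, C3 carries a methyl group, while C2 carries a ring of five atoms, three carbons and two oxygens. Now look at the right-hand side. Two new bonds form, C4-C2 and N9-C3, and a ring of five atoms closes in the product. C4-N7 drops to a single bond. C2-C3, a triple bond on the left, stands as a double bond on the right.

The step drawn here, read from left to right, is a 1,3-dipolar cycloaddition of a diazo compound to an alkyne.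

The saddle point and the minima on both sides were optimised at B3LYP-D3(BJ)/def2-SVP, and each further level here is a single point on those geometries. In the optimised saddle point the reacting atoms form a ring of five atoms, and the carbonyl group on C4 is s-trans. Two questions are open. How high is the barrier, and how far does that number differ from level to level?

One convention comes ahead of the numbers: unless something else is named, barriers are counted from the complex of the two partners and given in electronic energy, in the gas phase, at B3LYP-D3(BJ)/def2-SVP. For the climb to the saddle point, the calculation gives a 23.0 kcal/mol barrier above the complex of the two partners, in electronic energy at B3LYP-D3(BJ)/def2-SVP in the gas phase. The step as a whole comes with a reaction energy of -38.0 kcal/mol between the minima at the two ends of the path, in electronic energy at B3LYP-D3(BJ)/def2-SVP in the gas phase.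

Now keep the same functional and change the basis set. What comes out? On those geometries you get a 23.5 kcal/mol barrier above the complex of the two partners, in electronic energy at B3LYP-D3(BJ)/def2-TZVP//B3LYP-D3(BJ)/def2-SVP in the gas phase. For the two ends of the path you get a reaction energy of -34.6 kcal/mol between the minima at the two ends of the path, in electronic energy at B3LYP-D3(BJ)/def2-TZVP//B3LYP-D3(BJ)/def2-SVP in the gas phase. With B3LYP-D3(BJ)/def2-SVP as the reference, B3LYP-D3(BJ)/def2-TZVP//B3LYP-D3(BJ)/def2-SVP moves the barrier, counted from the complex of the two partners, by no more than 0.5 kcal/mol, in electronic energy in the gas phase: the two values count as about the same.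

Next, take a second functional on that same basis set. Here you find a 22.0 kcal/mol barrier above the complex of the two partners, in electronic energy at PBE0-D3(BJ)/def2-TZVP//B3LYP-D3(BJ)/def2-SVP in the gas phase. Beside it stands a reaction energy of -45.0 kcal/mol between the minima at the two ends of the path, in electronic energy at PBE0-D3(BJ)/def2-TZVP//B3LYP-D3(BJ)/def2-SVP in the gas phase. With B3LYP-D3(BJ)/def2-SVP as the reference, PBE0-D3(BJ)/def2-TZVP//B3LYP-D3(BJ)/def2-SVP moves the barrier, counted from the complex of the two partners, by no more than 1.0 kcal/mol, in electronic energy in the gas phase: the two values count as about the same.

And a third functional, with a basis set of another family? On the same geometries you arrive at a 25.2 kcal/mol barrier above the complex of the two partners, in electronic energy at M06-2X/6-311+G(d,p)//B3LYP-D3(BJ)/def2-SVP in the gas phase. The ends of the path are separated by a reaction energy of -39.6 kcal/mol between the minima at the two ends of the path, in electronic energy at M06-2X/6-311+G(d,p)//B3LYP-D3(BJ)/def2-SVP in the gas phase. With B3LYP-D3(BJ)/def2-SVP as the reference, M06-2X/6-311+G(d,p)//B3LYP-D3(BJ)/def2-SVP gives a barrier, counted from the complex of the two partners, that is 2.2 kcal/mol higher, in electronic energy in the gas phase.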